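Two molecules meet here: `[H]/[O+:2]=[C-:3]\C` and `C[CH:6](N)[OH:9]`. In the first, C3 is drawn with a formal negative charge and carries a methyl group; its neighbour O2 is drawn with a formal positive charge and bears a hydrogen. In the second, C6 holds four different things: a methyl group, an amino group, the hydrogen H6 and the oxygen O9, which in turn bears H9.

The products are `C[C:6](N)=[O:9]` and `C[CH2:3][OH:2]`. Reading the labels across shows what must happen. Both H6 and H9 end up on C3, so C3-H6 forms and C3-H9 forms. On the other molecule H6-C6 breaks and H9-O9 breaks. The bond C3-O2 drops to a single bond, and C6-O9 rises to a double bond. The atoms C3, H6, C6, O9 and H9 make up a ring of five atoms at the transition state.

Three things are open. Where do the four bonds to hydrogen stand at the reactant end of the path? Where along the path does the transition state lie, and how high is it? Do the bonds change in one go or in separate phases?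

Some conventions come ahead of any number. For the energies, the level is B3LYP-D3(BJ)/def2-SVP in the gas phase and the energies are given in electronic energy, unless something else is named; a barrier is counted from the complex of the two partners. For the electronic quantities, the charges are IAO charges and the bond orders are of Wiberg's kind, in the IAO basis.

What do the two hydrogens look like near the start, each still held by its own atom of the amino alcohol and facing C3? The calculation gives a point there: 2% into the stretch of the path in which the bonds change, the electronic energy at B3LYP-D3(BJ)/def2-SVP in the gas phase stands at 6.2 kcal/mol above the complex of the two partners; C3-H6 is 1.99 Å long (bond order 0.06), C3-H9 is 1.85 Å long (0.15), H6-C6 is 1.12 Å long (0.87), H9-O9 is 0.99 Å long (0.73).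

Where is the top of the path? According to the calculation, the transition state lies at 54% of the stretch of the path in which the bonds change. How does that position compare with the state of the bonds themselves? Judged by how far the bond changes have come, the transition state is early.

How high is that top? The calculation gives a barrier of 15.4 kcal/mol in electronic energy above the complex of the two partners at B3LYP-D3(BJ)/def2-SVP in the gas phase. On the same geometries, the second method gives a barrier of 21.1 kcal/mol in electronic energy above the complex of the two partners at ωB97M-V/def2-TZVP//B3LYP-D3(BJ)/def2-SVP in the gas phase.

Each hydrogen leaves one atom and joins another. How do the two sides of each transfer stand at the top? For the hydrogen that comes from carbon, at the transition state, H6-C6 and C3-H6 are about equally far along. For the hydrogen that comes from oxygen, H9-O9 and C3-H9 are about equally far along at the transition state.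

Is there any pause on the way, with one transfer done and the other still waiting? The calculation finds that along the path the bonds change in one stage.

What remains is the product side, where the thing to look at is how each hydrogen is now shared between its old atom and C3. The calculation gives a point beyond the top: 73% into the stretch of the path in which the bonds change, the electronic energy at B3LYP-D3(BJ)/def2-SVP in the gas phase stands at -3.4 kcal/mol above the complex of the two partners; C3-H6 is 1.37 Å long (bond order 0.61), C3-H9 is 1.13 Å long (0.79), H6-C6 is 1.49 Å long (0.28), H9-O9 is 1.54 Å long (0.13).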